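The bonds to be made and broken can be read from the labels in `c1ccc(Cc2cn[c:8]([N:3]=[N+:7]=[N-:6])[n:4]c2)cc1>>c1ccc(Cc2cn[c:8]3[n:3][n:7][n:6][n:4]3c2)cc1`. One bond forms: N4-N6. None breaks. Further bonds stand on the list of changes, among them C8-N3, N3-N7 and, by its computed order, N7-N6, and each remains a link between the same two atoms.

Where do the two atoms of the new bond stand in the reactant? The azide group stands on C8, the ring carbon flanked by both nitrogens of the pyrimidine ring, and N4 is one of those two nitrogens. The chain runs from C8 through N3 and N7 to the end atom N6. Counted along the bonds, N6 stands four bonds from N4.

What does the new bond make? It makes a ring of five atoms: C8, N3, N7, N6 and N4, four nitrogens and one carbon. This ring shares C8 and N4 with the six-membered ring, so the product is a fused pair of rings. N4 has two neighbours in the reactant and three in the product.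

What becomes of the formal charges as drawn? The azide group is written with a formal plus on N7 and a formal minus on N6, and the product is written with none.

What happens along the chain? C8-N3, a single bond as drawn in the reactant, gains double-bond character. N3-N7 drops to a single bond in the product's Kekulé form; N7-N6 stays double in that form but drops in computed bond order.

And the benzyl group? It stands on the ring carbon opposite C8 and carries no label, and its methylene link and phenyl ring are the same on both sides of the arrow.

How high is the saddle point between these two structures?

Each number in a solvent rests on single points at the gas-phase geometries, in electronic energy at B3LYP-D3(BJ)/def2-SVP, and is set against the gas phase; the barrier is counted from the minimum at the reactant end of the path; up to 0.5 kcal/mol counts as about the same. The calculated path from the azide to the fused rings has a barrier of 24.5 kcal/mol in the gas phase.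

In acetonitrile the conductor-like model lowers the barrier by 2.2 kcal/mol and SMD lowers it by 3.1 kcal/mol. In toluene the conductor-like model lowers the barrier by 1.0 kcal/mol and SMD lowers it by 1.7 kcal/mol. Acetonitrile leaves the barrier 1.2 kcal/mol below where toluene leaves it, both in the conductor-like model.

Charges are IAO charges. The labelled atoms are C8, the ring carbon, N4, the ring nitrogen beside it, and N3, N7 and N6 of the azide chain; at them N4-N6 forms, C8-N3 gains double-bond character, N3-N7 becomes single in the Kekulé form and N7-N6 drops in computed bond order. The labelled atoms bear 0.39 e less charge, whatever its sign, at the transition state than at the reactant end of the path. Of every 100 steps computed alike whose labelled atoms bear over 0.10 e less charge, signs aside, at the transition state, acetonitrile in the conductor-like model lowers the barrier in 31, leaves it about the same in 35 and raises it in 34: this step is one of the 31 with the lower barrier; in SMD acetonitrile lowers this step's barrier.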